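Which bonds have to be made and broken in `COC(=O)C[C:3]#[N+:6][CH-:8]/[CH:2]=[N:1]/C>>COC(=O)C[c:3]1[n:1](C)[cH:2][cH:8][n:6]1`?

The step drawn here, read from left to right, is a ring closure of a C-imidoyl nitrile ylide to an imidazole.

C3-N1 is the one bond that has to be made, and no bond has to be broken. The reactant is an open chain of five atoms, C3, N6, C8, C2 and N1, with C3 and N1 at its two ends. C3 is triple-bonded to N6, which carries the formal positive charge, and on its other side C3 bears a methylene group leading to a methyl ester group. C8 carries the formal negative charge and one hydrogen. C2 also has one hydrogen and is double-bonded to N1, which bears a methyl group. The new bond C3-N1 closes a five-membered ring, and the product is a neutral imidazole. In a Kekulé drawing of the product, C3-N6 is a double bond. C8-C2 rises to a double bond, and C2-N1 drops to a single bond. N6 is bonded to C3 and C8 alone and carries no formal charge.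

All barriers rest on electronic energies from B3LYP-D3(BJ)/def2-SVP; the structures are the gas-phase ones throughout, and a solvent model is laid on them in single-point calculations; a barrier is counted from the reactant at its lowest located minimum. The barrier of this step is 1.1 kcal/mol in the gas phase, 1.4 kcal/mol in a conductor-like polarizable continuum model of toluene: a change of +0.3 kcal/mol. Looking at all 77 counted steps of this class, this change of medium moves the barrier by +0.5 kcal/mol in the median; +0.2 kcal/mol to +0.7 kcal/mol covers eight of ten steps; this step belongs to those counted and lies within that span. For a further step that belongs to this class, the estimate of the barrier in the conductor-like model of toluene is the value in the gas phase plus 0.5 kcal/mol; the margin that goes with the estimate is 0.3 kcal/mol, the span's greatest distance from the median; such a margin leaves the continuum model's own error aside; at 0.3 kcal/mol the margin is over half of the median's 0.5 kcal/mol: the rule says which way the barrier shifts rather than how far. Carried out on this step, the rule gives 1.1 kcal/mol plus 0.5 kcal/mol, that is 1.6 kcal/mol, beside 1.4 kcal/mol computed in the conductor-like model of toluene, and that leaves 0.2 kcal/mol, inside the margin; with nothing added the gap would be 0.3 kcal/mol.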